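For the step `c1(c(c2c(n1C)C(=C/C(=N\CC[OH:3])C2=O)O)C(=O)OCC)C.c1cc(N(C)C)cc[n+:2]1[C:8](=O)C.CC(=O)[O-:7]>>C(C)OC(c1c(C)n(c2C(=C/C(C(c12)=O)=N\CC[O:3][C:8](C)=O)O)C)=O.[OH:7]C(=O)C.c1(N(C)C)cc[n:2]cc1`, the question is what the transition state looks like and how high the barrier is.

In the substrate, O3 is a hydroxyl oxygen bearing H3, and two methylene groups separate it from the imine nitrogen. A second hydroxyl group sits on the fused ring system, and the drawn step leaves it untouched. In the acetyl dimethylaminopyridinium, C8 is the acetyl carbon, with a methyl group and a doubly bonded oxygen, and it sits on the ring nitrogen N2, which carries the formal positive charge. A dimethylamino group stands on the ring position opposite N2. O7 is an oxygen of the acetate, which carries the formal negative charge. O3-C8 and H3-O7 form, while C8-N2 and O3-H3 break. In the products, O3 bears the acetyl group, O7 bears the former H3, and N2 is a neutral ring nitrogen. What happens here is an acyl transfer from an acyl pyridinium ion to an alcohol, with a carboxylate taking the proton.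

The forecaster saw the drawings, the bonds that change, the method and the questions, and no number. The forecaster pictured the reactants in the gas phase as a tightly bound ion pair. It reasoned that this electrostatic attraction would raise the barrier, and that pulling the partners into the reactive geometry would add some cost. The forecaster expected a strongly activated acyl donor, though it thought the dimethylamino group would soften it. The forecaster argued that bare acetate should be a strong base in the gas phase. It judged that the step should neutralise the charges and run strongly downhill. The forecaster expected the proton to sit toward acetate at the saddle point, since it reasoned that an attacking alcohol would need strong help. It expected O3-H3 to be clearly stretched. The forecaster expected C8-N2 to be stretched but unbroken, since it judged the step early and exergonic.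

How far apart do the reacting atoms stand at the transition state? The optimised structure has lengths of 1.92 Å for O3-C8 and 1.12 Å for H3-O7 and 1.53 Å for C8-N2 and 1.32 Å for O3-H3 at the saddle. For the breaking bonds, the values to set beside these are C8-N2 measuring 1.47 Å at the path's reactant end and O3-H3 measuring 0.98 Å at the start of the path. For the forming bonds, the corresponding values are O3-C8 measuring 1.33 Å at the path's end and H3-O7 measuring 1.00 Å at the end of the path. The blind guess of 1.80 Å for C8-N2 at the saddle point proved 0.27 Å too long. Concerning the oxygen-hydrogen distance, the forecast of 1.25 Å for O3-H3 lay 0.07 Å too short.

The Wiberg bond orders stem from GFN2-xTB. The forming bonds appear with O3-C8 with a bond order of 0.35 in the transition structure and H3-O7 with a bond order of 0.55. The breaking bonds appear with C8-N2 with a bond order of 0.82 and O3-H3 with a bond order of 0.28.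

How high is the step? For the energies, barriers are counted from the minimum at the start of the path, as gas-phase electronic energy; in that minimum the molecules lie together as one complex. The structures and energies are those of a neural network potential, OrbMol v2. The potential imitates ωB97M-V with def2-TZVPD. Every electronic energy holds a correction from a small network taught on like steps at the potential's target DFT level. The climb comes out as a barrier of 14.5 kcal/mol. The blind forecast of 11.0 kcal/mol for the barrier lay 3.5 kcal/mol too low. The balance of the whole step is an energy of reaction of -9.0 kcal/mol between the path's two minima, where the products lie together as one complex. One arrangement and conformer of the partners was followed, and a lower one may exist. The electronic energies contain no zero-point energy, while a hydrogen moves in this step. Not drawn is a hydrogen bond at all three points, from a hydroxyl hydrogen that stays on its atom to an oxygen (two bonds from O7). The drawing leaves out a hydrogen bond from the former H3 to a carbonyl oxygen (one bond from C8), present at the end. At the end of this path the pyridine has left the carbon; a shallow tetrahedral adduct on the way is not ruled out at the reference level.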